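Bonds to make and break, with the atom labels as drawn: `CS(=O)(=O)[N:7]=[N+:4]=[N-:2].Brc1ccc(C[C:3]#[CH:6])cc1>>CS(=O)(=O)[n:7]1[n:4][n:2][c:3](Cc2ccc(Br)cc2)[cH:6]1`. As drawn, from left to right, this step is a 1,3-dipolar cycloaddition of an azide to an alkyne. N7-C6 and N2-C3 are the two bonds that form, and none of the drawn bonds breaks. C6-C3 is the triple bond of the alkyne on the left, and on the right it is a ring bond. N4-N2 belongs to the azide chain on the left and to the ring on the right.

The azide is `CS(=O)(=O)[N:7]=[N+:4]=[N-:2]`: a chain of three nitrogens, N7, N4 and N2, with a formal plus charge on N4 and a formal minus charge on N2. N7 is the inner end of that chain and carries a methanesulfonyl group, whose sulfur also bears two oxygens and a methyl group. N2 is the open end and has N4 as its one neighbour.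

The alkyne is `Brc1ccc(C[C:3]#[CH:6])cc1`, a terminal one. C6 is the end carbon and carries a hydrogen. C3 is the inner alkyne carbon and carries a methylene group, which links it to a benzene ring with a bromine para to that methylene.

The pairing as drawn: N7, the nitrogen with the sulfonyl group, bonds to C6, the carbon with the hydrogen; N2, the open end, bonds to C3, the carbon with the methylene group.

The product is `CS(=O)(=O)[n:7]1[cH:6][c:3](Cc2ccc(Br)cc2)[n:2][n:4]1`. What is new in it is a five-membered ring, a triazole with three adjacent nitrogens and two carbons. In that ring N7 bears the sulfonyl group, C6 bears the hydrogen and stands between N7 and C3, and C3 bears the methylene group.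

Geometries from B3LYP-D3(BJ)/def2-SVP; on them electronic energies in the gas phase, barriers from the separated molecules. Between M06-2X/def2-TZVP and ωB97M-V/def2-TZVP this step's barrier moves by -2.9 kcal/mol: from 23.2 kcal/mol to 20.3 kcal/mol. Of its class 125 steps are computed alike: for them that move has a median of -2.7 kcal/mol, and eight of ten lie between -3.2 kcal/mol and -2.3 kcal/mol: this step lies inside that span. Add the class's median to a barrier at M06-2X/def2-TZVP: in eight of ten or more of these steps the sum lay within 0.5 kcal/mol of the barrier at ωB97M-V/def2-TZVP; on a next step of the class allow for as much. Held against this step: the sum, 20.5 kcal/mol, lies 0.2 kcal/mol from the barrier at ωB97M-V/def2-TZVP, 20.3 kcal/mol: inside the allowance.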